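`COC(=O)C[N+:6](=[CH2:2])[O-:9].C/[CH:3]=[CH:4]/CO`

Start with what sits on the reacting atoms. On one partner, N6 carries the oxygen O9, the bare methylene end C2 and a side chain that ends in an ester group. On the other, the alkene carbon C3 carries a methyl group and the alkene carbon C4 carries a hydroxymethyl group. The reaction is `COC(=O)C[N+:6](=[CH2:2])[O-:9].C/[CH:3]=[CH:4]/CO>>COC(=O)C[N:6]1[CH2:2][C@H:4](CO)[C@@H:3](C)[O:9]1`. As drawn, from left to right, this step is a 1,3-dipolar cycloaddition of a nitrone to an alkene.

Two new bonds are needed, C2-C4 and O9-C3. C2-N6 drops to a single bond, and C4-C3 drops to a single bond too. The product has a five-membered ring of N6, C2, C4, C3 and O9, with the methyl group on C3 and the hydroxymethyl group on C4.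

The saddle point and the minima on both sides were optimised at B3LYP-D3(BJ)/def2-SVP, and each further level here is a single point on those structures. At the saddle point the reacting atoms form a ring of five atoms, and the shape is exo, with methyl as the reference group.

How high is the barrier for this step? How far does the number differ from level to level? The level is B3LYP-D3(BJ)/def2-SVP in the gas phase, the energies are given in electronic energy and a barrier is counted from the separated molecules, unless something else is named. The step has a barrier of 3.5 kcal/mol above the separated molecules, in electronic energy at B3LYP-D3(BJ)/def2-SVP in the gas phase. Between its two ends stands a -38.8 kcal/mol reaction energy between the separate, relaxed molecules of the two sides, in electronic energy at B3LYP-D3(BJ)/def2-SVP in the gas phase.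

What does another basis set give on these structures? The calculation arrives at a barrier of 3.6 kcal/mol above the separated molecules, in electronic energy at B3LYP-D3(BJ)/6-31G(d)//B3LYP-D3(BJ)/def2-SVP in the gas phase. For the whole step there is a -40.4 kcal/mol reaction energy between the separate, relaxed molecules of the two sides, in electronic energy at B3LYP-D3(BJ)/6-31G(d)//B3LYP-D3(BJ)/def2-SVP in the gas phase. Set against B3LYP-D3(BJ)/def2-SVP, B3LYP-D3(BJ)/6-31G(d)//B3LYP-D3(BJ)/def2-SVP moves the barrier, counted from the separated molecules, by 0.1 kcal/mol: the two values count as about the same; both barriers are in electronic energy in the gas phase.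

Back on the basis set of the geometry, the next level comes out with a barrier of 11.9 kcal/mol above the separated molecules, in electronic energy at B3LYP/def2-SVP//B3LYP-D3(BJ)/def2-SVP in the gas phase. Its figure for the whole step is a -31.0 kcal/mol reaction energy between the separate, relaxed molecules of the two sides, in electronic energy at B3LYP/def2-SVP//B3LYP-D3(BJ)/def2-SVP in the gas phase. Set against B3LYP-D3(BJ)/def2-SVP, B3LYP/def2-SVP//B3LYP-D3(BJ)/def2-SVP raises the barrier, counted from the separated molecules, by 8.4 kcal/mol; both barriers are in electronic energy in the gas phase.

A different functional on that basis set yields a barrier of 2.5 kcal/mol above the separated molecules, in electronic energy at PBE0-D3(BJ)/def2-SVP//B3LYP-D3(BJ)/def2-SVP in the gas phase. The whole step then stands at a -45.8 kcal/mol reaction energy between the separate, relaxed molecules of the two sides, in electronic energy at PBE0-D3(BJ)/def2-SVP//B3LYP-D3(BJ)/def2-SVP in the gas phase.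

Last come two levels on a third basis set. The first of them has a barrier of 12.0 kcal/mol above the separated molecules, in electronic energy at M06-2X/def2-TZVP//B3LYP-D3(BJ)/def2-SVP in the gas phase. Its counterpart for the whole step is a -39.0 kcal/mol reaction energy between the separate, relaxed molecules of the two sides, in electronic energy at M06-2X/def2-TZVP//B3LYP-D3(BJ)/def2-SVP in the gas phase. Set against B3LYP-D3(BJ)/def2-SVP, M06-2X/def2-TZVP//B3LYP-D3(BJ)/def2-SVP raises the barrier, counted from the separated molecules, by 8.5 kcal/mol; both barriers are in electronic energy in the gas phase.

The second of them has a barrier of 10.9 kcal/mol above the separated molecules, in electronic energy at ωB97M-V/def2-TZVP//B3LYP-D3(BJ)/def2-SVP in the gas phase. Across the whole step it computes a -40.8 kcal/mol reaction energy between the separate, relaxed molecules of the two sides, in electronic energy at ωB97M-V/def2-TZVP//B3LYP-D3(BJ)/def2-SVP in the gas phase. Set against B3LYP-D3(BJ)/def2-SVP, ωB97M-V/def2-TZVP//B3LYP-D3(BJ)/def2-SVP raises the barrier, counted from the separated molecules, by 7.4 kcal/mol; both barriers are in electronic energy in the gas phase.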